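`C/C(=C\C=O)CCC/C(C)=C/CC[C:5](C)=[O:3].[IrH+:1]<-1<-2<-3<-4<-5([O:4]CC[NH:6]5C)<-[c]5(C)[c]4([c]3(C)[c]2(C)[c-]51C)C`

The organic partner is a long open chain with a methyl ketone at one end, where C5 carries O3, and an unsaturated aldehyde at the other, with an unlabelled alkene between them. Its only labelled reactive site is the ketone, and the drawing gives the chain no bond to the metal. The step to be examined is this: `C/C(=C\C=O)CCC/C(C)=C/CC[C:5](C)=[O:3].[IrH+:1]<-1<-2<-3<-4<-5([O:4]CC[NH:6]5C)<-[c]5(C)[c]4([c]3(C)[c]2(C)[c-]51C)C>>C/C(=C\C=O)CCC/C(C)=C/CC[C@H:5](C)[OH:3].[Ir+:1]<-1<-2<-3<-45(<-[c]6([c-]4(C)[c]1(C)[c]2([c]63C)C)C)[O:4]CC[N:6]5C`

The step is the reduction of a carbonyl group by an iridium hydride and the amine bound beside it. The two drawn molecules form a single complex at the start and at the end. A neural network potential named OrbMol v2 gave both energies and geometries. An arrow in the drawing shows a ligand atom that lends electrons to the metal, and neighbouring carbons with arrows are held side-on as one unit. At the start Ir1 holds pentamethylcyclopentadienyl and an amino alkoxide. Reading the drawing, a methyl group sits on every carbon of the ring, O4 and N6 are joined by a carbon chain, N6 carries a methyl group and H6, and H1 sits on Ir1. The whole is neutral, as the charges drawn on the metal and on its ring cancel.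

In the drawing C5-H1 and O3-H6 form, and Ir1-H1 and N6-H6 break. In the end form, C5 carries the former H1, a methyl group and the rest of the chain, O3 has become an alcohol oxygen, and N6 keeps its methyl group and its bond to Ir1. The aldehyde end of the chain stays as drawn.

How far has H1 travelled at the saddle point, and how far has H6? Ir1-H1 moves from 1.59 Å in the first minimum to 1.87 Å in the transition state, and in the first minimum N6-H6 is 1.02 Å, at the saddle point 1.20 Å. At the transition state the hydride lies nearer to carbon than to the metal but still bridges both, and the proton is on the move. What line do the moving atoms take between their partners? The angle Ir1-H1-C5 measures 151° at the transition state, and the angle N6-H6-O3 measures 168° at the transition state. The saddle-point length of O3-H6 is left out, as the method fixes it less well. Where do the new bonds settle? At the saddle point C5-H1 is 1.23 Å, in the second minimum 1.10 Å, and O3-H6 is 0.97 Å in the second minimum. What becomes of the ketone, and of the ligand atoms on the metal? O3-C5 runs from 1.21 Å through 1.33 Å at the saddle to 1.42 Å. Ir1-N6 moves from 2.16 Å through 2.09 Å in the transition state to 1.96 Å, and Ir1-O4 runs from 2.06 Å in the first minimum to 2.02 Å in the transition state and to 1.97 Å in the second minimum.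

OrbMol v2 was fitted to ωB97M-V/def2-TZVPD; a small network trained at that level on like steps corrected the electronic energies. What, then, does the passage cost, and where does it end? Numbers mean gas-phase electronic energy, measured from the first minimum. The reduction has to cross a 20.1 kcal/mol barrier. A single conformer and arrangement of the partners was followed, and a lower one may exist. Counted from the start, the final form is 1.9 kcal/mol higher. Zero-point energy is left out of the electronic energies. The remaining steps of the cycle were not computed.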